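In `C[C:4](=[CH2:2])[CH2:7][S@:3](C)=[N:9]S(=O)(=O)c1ccoc1>>C[C:4]([CH2:2][N:9](S(=O)(=O)c1ccoc1)[S:3]C)=[CH2:7]`, the sulfur atom S3 of the reactant carries a methyl group and the methylene carbon C7, and it is drawn with a defined configuration and a double bond to N9. N9 carries a sulfonyl group, whose sulfur is attached to a furan ring at a carbon that is not a neighbour of the ring oxygen. C7 is attached to C4, which bears a methyl group and a double bond to the terminal methylene carbon C2. As drawn, from left to right, this step is a [2,3] rearrangement of an allyl sulfilimine to an N-allyl sulfenamide. The chain of reacting atoms runs from C2 through C4, C7 and S3 to N9, and its two ends, C2 and N9, share no bond in the reactant. C2-N9 forms, joining the terminal methylene carbon to nitrogen. C7-S3 breaks, parting the sulfur from the allyl unit. C4-C7 rises to a double bond, and C2-C4 drops to a single bond. The sulfur-nitrogen bond, drawn double in the reactant, is drawn single in the product. In the product `[CH2:7]=[C:4](C)[CH2:2][N:9]([S:3]C)S(=O)(=O)c1ccoc1`, N9 bears the sulfonyl group, C2 and S3; S3 has two substituents, the methyl group and N9, and C7 is the new terminal methylene carbon of the double bond. Gas phase, electronic energies, barriers from the reactant at its lowest located minimum; the geometries come from B3LYP-D3(BJ)/def2-SVP. This step's barrier is 10.8 kcal/mol at B3LYP-D3(BJ)/def2-SVP and 24.1 kcal/mol at ωB97M-V/def2-TZVP: it moves by +13.3 kcal/mol. Its class, 70 steps computed alike, has a median of +10.6 kcal/mol for that change, with eight of ten from +9.0 kcal/mol to +12.0 kcal/mol: this step lies over the upper end of that span. What carries over to a next step computed alike is the barrier at B3LYP-D3(BJ)/def2-SVP plus the class's median, with an allowance of 1.6 kcal/mol, as an estimate of the barrier at ωB97M-V/def2-TZVP: it held in eight of ten or more of these steps. 13.3 kcal/mol is this step's miss with nothing added, 2.7 kcal/mol its miss with the median added (10.8 kcal/mol gives 21.4 kcal/mol, against 24.1 kcal/mol at ωB97M-V/def2-TZVP); the second is outside the allowance. None of the 70 steps counted is this step.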